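The question is which bonds change between the labelled atoms of this pair of molecules, and how high the barrier of the step comes out. In `[CH:9]#[N+:4][O-:7].Cc1cccc(/[CH:8]=[N:1]/C)c1>>Cc1cccc([C@@H:8]2[O:7][N:4]=[CH:9][N:1]2C)c1`, C9 carries one hydrogen beside its bond to N4, N1 carries a methyl group, and C8 carries one hydrogen and a benzene ring, which itself bears a methyl group meta to C8. The step drawn here, read from left to right, is a 1,3-dipolar cycloaddition of a nitrile oxide to an imine. The nitrile oxide `[CH:9]#[N+:4][O-:7]` is a chain of three heavy atoms, C9, N4 and O7, with C9 triple-bonded to N4; N4 bears a formal positive charge and O7 a formal negative charge. The imine `Cc1cccc(/[CH:8]=[N:1]/C)c1` holds its double bond between C8 and N1, and the methyl group on N1 and the benzene ring on C8 stand on opposite sides of that bond as drawn. Every bond that changes lies among C9, N4, O7, C8 and N1; the benzene ring and both methyl groups keep all their bonds. Two bonds form in this step. C9-N1 forms between the carbon end of the nitrile oxide and the imine nitrogen, and O7-C8 forms between the oxygen end and the imine carbon. C9-N4 drops from a triple to a double bond, and N1-C8 drops to a single bond. The product `Cc1cccc([C@@H:8]2[O:7][N:4]=[CH:9][N:1]2C)c1` holds a new five-membered ring, and the formal charges on N4 and O7 are gone. C9 now bears N1, N4 and its hydrogen; C8 bears O7, N1, its hydrogen and the benzene ring, and is drawn as a stereocentre of one configuration; N1 bears C8, C9 and its methyl group. Barriers from the separated molecules, in electronic energy, in the gas phase, on geometries optimised at B3LYP-D3(BJ)/def2-SVP. Between B3LYP-D3(BJ)/def2-SVP and B3LYP-D3(BJ)/def2-TZVP this step's barrier moves by +1.9 kcal/mol: from 8.6 kcal/mol to 10.5 kcal/mol. Eight of ten of the 66 steps of its class computed alike show a move between +2.1 kcal/mol and +4.2 kcal/mol, with a median of +3.1 kcal/mol: this step lies under the lower end of that span. Add the class's median to a barrier at B3LYP-D3(BJ)/def2-SVP: in eight of ten or more of these steps the sum lay within 1.1 kcal/mol of the barrier at B3LYP-D3(BJ)/def2-TZVP; on a next step of the class allow for as much. This step's own sum, 11.7 kcal/mol, misses its barrier at B3LYP-D3(BJ)/def2-TZVP by 1.2 kcal/mol: more than the allowance; taken as it is, the barrier at B3LYP-D3(BJ)/def2-SVP misses that at B3LYP-D3(BJ)/def2-TZVP by 1.9 kcal/mol; this step is one of the 66 steps counted.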